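How do these two molecules join up, and how high is the barrier they have to cross? Start with the drawing: `Fc1ccccc1[C:5]#[N+:4][S-:7].CO[C:8]#[CH:9]>>CO[c:8]1[s:7][n:4][c:5](-c2ccccc2F)[cH:9]1`. A fluorophenyl ring sits on C5, which is joined to N4, and N4 is joined to S7. In the other molecule, a methoxy group sits on C8, while C9 carries one hydrogen. C8 and C9 share a triple bond. Partner A is `Fc1ccccc1[C:5]#[N+:4][S-:7]`, which bears N4, C5 and S7, and partner B is `[CH:9]#[C:8]OC`, which bears C8 and C9. As drawn, from left to right, this step is a 1,3-dipolar cycloaddition of a nitrile sulfide to an alkyne. Two bonds form: C5-C9 and S7-C8. The product as drawn holds a five-membered ring.

What might one foresee from the structures alone? One would expect the methoxy group to push electron density onto C9. C9 should then be the nucleophilic end of partner B. The forecaster reasoned that C5 would be the electrophilic site of partner A. The forecaster concluded that C5-C9 would be further along than S7-C8 at the transition state. It reasoned that the large radius of sulfur would keep S7 distant from C8. The forecaster guessed a length for each forming bond at that point. The forecaster reasoned that a reactive dipole with a low-lying acceptor orbital should match an electron-rich alkyne, and it guessed a barrier height from that match.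

Now to the saddle point itself, which has a single imaginary frequency of 381i cm-1; the path has a single stage. The forming bonds stand at 2.34 Å for C5-C9 and 2.70 Å for S7-C8 at the transition state. For the carbon-carbon contact, the forecast of 2.15 Å for C5-C9 was 0.19 Å too short. The forecast of 2.55 Å for S7-C8 was 0.15 Å too short, which counts as a hit. At the other end of the path, the calculation has C5-C9 at 1.44 Å at the product end of the path and S7-C8 at 1.75 Å.

One convention comes next: charges are IAO charges and bond orders are Wiberg bond orders in the IAO basis, at B3LYP-D3(BJ)/def2-SVP. How far has each forming bond come? The optimised structure has C5-C9 with a bond order of 0.21 at the transition state and S7-C8 with a bond order of 0.21. The multiple bonds of the two partners show C5-N4 with a bond order of 2.17 and C9-C8 with a bond order of 2.51. On average the two forming bonds stand at 18% of their change in bond order, and the transition state is early. The blind forecast that C5-C9 would be further along than S7-C8 at the transition state does not hold: at the transition state, S7-C8 and C5-C9 are about equally far along.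

What about the climb? Barriers are counted from the separated molecules; unless something else is named they are given in electronic energy, in the gas phase, at ωB97M-V/def2-TZVP//B3LYP-D3(BJ)/def2-SVP. The calculation gives a barrier of 10.9 kcal/mol in electronic energy above the separated molecules at ωB97M-V/def2-TZVP//B3LYP-D3(BJ)/def2-SVP in the gas phase. The blind forecast of 12.0 kcal/mol for the barrier in electronic energy above the separated molecules at ωB97M-V/def2-TZVP//B3LYP-D3(BJ)/def2-SVP in the gas phase was 1.1 kcal/mol too high, which counts as a hit.

What does it cost to bend each partner into shape? The electronic distortion energy of partner B at B3LYP-D3(BJ)/def2-SVP in the gas phase, 8.3 kcal/mol, is smaller than that of partner A, 12.5 kcal/mol. Once bent, the partners meet with an electronic interaction energy of -12.8 kcal/mol between the two distorted partners at the transition state at B3LYP-D3(BJ)/def2-SVP in the gas phase.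

Where does the step end? It ends with a reaction energy of -93.8 kcal/mol in electronic energy between the separate, relaxed molecules of the two sides at ωB97M-V/def2-TZVP//B3LYP-D3(BJ)/def2-SVP in the gas phase.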